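Before any energy, what can be read off the drawings? In `COC(=O)O[C:2]1=[CH:1][CH:3]=[CH:5][C@:8]1(C)[C:9](=O)OC>>COC(=O)O[C:2]1=[C:8](C)[C@@H:5]([C:9](=O)OC)[CH:3]=[CH:1]1` the ring carbon C8 carries a methyl group and the ester group, whose carbonyl carbon is C9. One neighbour of C8 is C5, which bears a hydrogen; the other is C2, which bears the group that varies. All five reactants share this frame, a ring of five carbons with two double bonds.

What must happen in every member? C9-C8 breaks and C9-C5 forms: the ester group moves from C8 to C5. The ring bonds change in the same step: C8-C2 rises to a double bond, C3-C1 rises to a double bond, C5-C3 drops to a single bond and C1-C2 drops to a single bond.

What differs is the group on C2, a carbon bonded to C8. Two members attach that group through oxygen: the methoxycarbonyloxy member, `COC(=O)OC1=CC=C[C@]1(C)C(=O)OC`, and the isopropoxy member, `COC(=O)[C@@]1(C)C=CC=C1OC(C)C`. Three attach it through a methylene carbon: the acetoxymethyl member, `COC(=O)[C@]1(C)C=CC=C1COC(C)=O`, the (methoxycarbonyl)methyl member, `COC(=O)CC1=CC=C[C@]1(C)C(=O)OC`, and the cyanomethyl member, `COC(=O)[C@@]1(C)C=CC=C1CC#N`. None of the bonds that change lies inside that group.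

What should a group in that place do to the barrier? The forecaster pictured a polarised transition state with partial positive character shared over the ring carbons and partial negative character on the migrating carbonyl carbon. It reasoned that a group pushing electron density into the ring would lower the barrier and that a group pulling density out would raise it. The forecaster expected that the isopropoxy member would have the lowest barrier because its oxygen would donate strongly into the ring. The methoxycarbonyloxy member should come second because its oxygen would share its lone pair with its own carbonyl. The forecaster thought that the three methylene-linked groups would act by induction alone. Among them the (methoxycarbonyl)methyl group would be the mildest withdrawer, the acetoxymethyl group would withdraw more, and the cyanomethyl group should withdraw most and give the highest barrier.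

How high are the barriers in the calculation? The level is ωB97M-V/def2-TZVP//B3LYP-D3(BJ)/def2-SVP in the gas phase and the energies are given in electronic energy, unless something else is named; a barrier is counted from the reactant at its lowest located minimum. The blind forecast that the barriers would rise in the order the isopropoxy member, the methoxycarbonyloxy member, the (methoxycarbonyl)methyl member, the acetoxymethyl member and the cyanomethyl member does not hold: in rising order of the barrier in electronic energy above the reactant at its lowest located minimum at ωB97M-V/def2-TZVP//B3LYP-D3(BJ)/def2-SVP in the gas phase: the acetoxymethyl member, 29.1 kcal/mol, and the (methoxycarbonyl)methyl member, 29.9 kcal/mol, about the same; the methoxycarbonyloxy member, 31.6 kcal/mol, and the cyanomethyl member, 32.0 kcal/mol, and the isopropoxy member, 32.4 kcal/mol, about the same. The spread is a range of 3.3 kcal/mol between the lowest and the highest value of the barrier in electronic energy above the reactant at its lowest located minimum at ωB97M-V/def2-TZVP//B3LYP-D3(BJ)/def2-SVP in the gas phase in the series.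

Does anything else change from member to member along with the barrier? The reaction energy is the first quantity to ask about. In rising order of the reaction energy in electronic energy between the separate, relaxed molecules of the two sides at ωB97M-V/def2-TZVP//B3LYP-D3(BJ)/def2-SVP in the gas phase: the methoxycarbonyloxy member, -2.9 kcal/mol; the cyanomethyl member, -1.0 kcal/mol, and the acetoxymethyl member, -0.9 kcal/mol, and the (methoxycarbonyl)methyl member, -0.7 kcal/mol, and the isopropoxy member, -0.2 kcal/mol, about the same.

Next comes the transition state itself, and how far its bonds have come. Here by bond order is meant the Wiberg bond order in the IAO basis, by charge the IAO charge, at B3LYP-D3(BJ)/def2-SVP. The transition state is central in all five members. On average the two forming and breaking bonds stand at 50% of their change in bond order at the transition state of the isopropoxy member, and at the transition state of the isopropoxy member, C9-C5 and C9-C8 are about equally far along.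

How long is the breaking bond at that point? The optimised structures have a C9-C8 distance of 1.89 Å at the transition state of the methoxycarbonyloxy member, a C9-C8 distance of 1.89 Å at the transition state of the acetoxymethyl member and a C9-C8 distance of 1.82 Å at the transition state of the isopropoxy member. Beside these stand a C9-C8 distance of 1.86 Å at the transition state of the (methoxycarbonyl)methyl member and a C9-C8 distance of 1.91 Å at the transition state of the cyanomethyl member.

And how evenly do the two bonds change? The calculation assigns a synchronicity of 0.91 at the transition state of the methoxycarbonyloxy member, a synchronicity of 0.90 at the transition state of the acetoxymethyl member and a synchronicity of 0.96 at the transition state of the isopropoxy member. The remaining two members have a synchronicity of 0.94 at the transition state of the (methoxycarbonyl)methyl member and a synchronicity of 0.90 at the transition state of the cyanomethyl member.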